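I start at the metal and what touches it. `[RhH:4]<-1(<-[CH:1](=[CH2:3]1)CO[C@@]1(C(F)(F)F)OC(Nc2c1cc(cc2)Cl)=O)(<-[P](c1ccccc1)(C)C)(<-[C-]#[O+])<-[C-]#[O+]>>[Rh:4](<-[C-]#[O+])([C@@H:1]([CH3:3])CO[C@@]1(c2c(ccc(Cl)c2)NC(=O)O1)C(F)(F)F)(<-[C-]#[O+])<-[P](C)(C)c1ccccc1` In the starting complex Rh4 holds dimethylphenylphosphine and two carbon monoxide ligands. Rhodium also holds H4 and the side-on alkene C1-C3. C3 is the bare end of that alkene. From C1 a methylene runs through oxygen to a ring carbon bearing trifluoromethyl, in a ring fused to a chlorinated benzene. What happens here is a hydride shift from rhodium to the end carbon of a bound alkene. As drawn, C3-H4 forms, and Rh4-H4 and Rh4-C3 break. Both energies and geometries were obtained with a neural network potential, OrbMol v2. The alkene starts turned across the bond from Rh4 to H4 and must line up on the way. This is a single step of the cycle, from a complex treated as already formed. One arrangement of the ligands was computed. Once H4 lands, C3 is a methyl. At the end rhodium holds the phosphine, both carbonyls and the alkyl carbon C1.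

The forecaster saw the drawing, the kind of step and a note on the starting form, and no number. It read an electron-rich rhodium hydride whose alkene was held fairly firmly by back-donation from the metal. It reasoned that turning C3 into the plane of the rhodium-hydrogen bond gave up some of that back-donation, with the carbonyls competing for the metal's electrons, and that this turn made up a sizeable part of the barrier. The hydrogen itself looked easy to move, its spherical orbital bonding in many directions at once, and the forecaster judged the barrier modest. Placing rhodium on the substituted C1 added some crowding near the phosphine and the carbonyls, which nudged the barrier up, while the electron-withdrawing oxygen and ring seemed too remote to matter. For the product it weighed new carbon-hydrogen and metal-carbon bonds against a fall in coordination number and a strained branched alkyl, and it settled on mild exothermicity. It pictured an early to middling saddle point, with the hydride bond only slightly stretched and C3-H4 still long.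

Now I turn to the calculation. OrbMol v2 imitates ωB97M-V/def2-TZVPD; a small network taught at this level on like steps corrected its electronic energies. Electronic energies contain no zero-point energy, and a hydrogen moves in this step. Barriers count from the starting minimum, as gas-phase electronic energy. I get a barrier of 15.3 kcal/mol. The path began from a single initial conformer. Counted from the start, the final form is 8.8 kcal/mol lower. Now I hold the forecast against these. The guess for the barrier, 12.5 kcal/mol, turned out 2.8 kcal/mol too low. The guess for end minus start, -3.5 kcal/mol, came out 5.3 kcal/mol too high.

Next I look at the frame around the moving hydrogen. Rh4-C3 stands at 2.28 Å in the transition structure, and Rh4-C1 stands at 2.19 Å at the saddle. C1-C3 is 1.41 Å at the transition state, against 1.40 Å in the first minimum and 1.53 Å in the second minimum. The angle C1-Rh4-H4 measures 79° at the saddle, and the angle Rh4-H4-C3 measures 90° at the saddle point. Last I follow H4 itself. Rh4-H4 runs from 1.57 Å in the first minimum to 1.63 Å at the saddle. The guess for Rh4-H4 at the saddle point, 1.64 Å, lay 0.01 Å too long. At the transition state C3-H4 is 1.58 Å, in the second minimum 1.09 Å. For C3-H4 in the transition state the forecast was 1.72 Å, 0.14 Å too long.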